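Let us put the two reactions on the board and read them. For the cyanomethyl member we draw `Fc1cccc([N:1]=[N+:4]=[N-:9])c1.N#CC[CH:8]=[CH2:2]>>N#CC[C@H:8]1[N:1](c2cccc(F)c2)[N:4]=[N:9][CH2:2]1`, and for the trifluoroacetyl member we draw `Fc1cccc([N:1]=[N+:4]=[N-:9])c1.O=C(C(F)(F)F)[CH:8]=[CH2:2]>>O=C(C(F)(F)F)[C@H:8]1[N:1](c2cccc(F)c2)[N:4]=[N:9][CH2:2]1`. The azide `[N-:9]=[N+:4]=[N:1]c1cccc(F)c1` is the same on both lines, with its aryl ring on N1. Two bonds form, N1-C8 and N9-C2, and C2 is a methylene end in both partners. The one change sits on C8, an atom that gains a bond. In `[CH2:2]=[CH:8]CC#N` C8 carries a methylene that bears the cyano group, while in `[CH2:2]=[CH:8]C(=O)C(F)(F)F` C8 carries a carbonyl carbon that bears the trifluoromethyl group.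

What should that change do? The forecaster reasoned that the saturated carbon would insulate the double bond from the cyano group. It reasoned that the cyanomethyl alkene would behave close to an ordinary terminal olefin. The forecaster expected the conjugated carbonyl of the other partner to lower the alkene's empty orbital markedly, and it expected the trifluoromethyl group to pull that orbital down further. The forecaster concluded that the trifluoroacetyl member would have the clearly lower barrier, by the margin it thought typical of a strongly activated alkene.

Energies are given in electronic energy at ωB97M-V/def2-TZVP//B3LYP-D3(BJ)/def2-SVP in the gas phase and a barrier is counted from the separated molecules, unless something else is named. The blind forecast that the trifluoroacetyl member would have the lower barrier holds: the barrier in electronic energy above the separated molecules at ωB97M-V/def2-TZVP//B3LYP-D3(BJ)/def2-SVP in the gas phase for the cyanomethyl member, 18.3 kcal/mol, is higher than that for the trifluoroacetyl member, 16.9 kcal/mol. The barrier in electronic energy above the separated molecules at ωB97M-V/def2-TZVP//B3LYP-D3(BJ)/def2-SVP in the gas phase of the trifluoroacetyl member lies 1.4 kcal/mol below that of the cyanomethyl member. On the size of that gap, the blind forecast of 6.0 kcal/mol for the gap by which the trifluoroacetyl member would lie below the other, both barriers taken in electronic energy above the separated molecules at ωB97M-V/def2-TZVP//B3LYP-D3(BJ)/def2-SVP in the gas phase, came out 4.6 kcal/mol too large.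

Now we turn to the transition states, where the reacting atoms form a ring of five atoms in both members. Our group stands on C8. The bond at that carbon is N1-C8, and we take it up now. Bond orders are Wiberg bond orders in the IAO basis, at B3LYP-D3(BJ)/def2-SVP. N1-C8 at the transition state of the cyanomethyl member, 2.17 Å, is shorter than that bond at the transition state of the trifluoroacetyl member, 2.21 Å, and the share of its change in bond order that N1-C8 has made at the transition state of the cyanomethyl member, 33%, and that at the transition state of the trifluoroacetyl member, 30%, are about the same.

Then we walk to the other end of the alkene and ask about N9-C2. N9-C2 at the transition state of the trifluoroacetyl member, 1.95 Å, is shorter than that bond at the transition state of the cyanomethyl member, 2.07 Å, and the share of its change in bond order that N9-C2 has made at the transition state of the trifluoroacetyl member, 48%, is larger than that at the transition state of the cyanomethyl member, 41%.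

Next we hold the two distances side by side within each member: N1-C8 at the transition state of the cyanomethyl member, 2.17 Å, is longer than N9-C2, 2.07 Å, and N9-C2 at the transition state of the trifluoroacetyl member, 1.95 Å, is shorter than N1-C8, 2.21 Å. On the trifluoroacetyl side, at the transition state of the trifluoroacetyl member, N1-C8 is less advanced than N9-C2, and for the pair as a whole, the transition state is early in both members.

Where does each step end? The reaction energy in electronic energy between the separate, relaxed molecules of the two sides at ωB97M-V/def2-TZVP//B3LYP-D3(BJ)/def2-SVP in the gas phase for the trifluoroacetyl member, -26.8 kcal/mol, is higher than that for the cyanomethyl member, -30.9 kcal/mol.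

And how does the barrier sit beside the N9-C2 distance at the transition state?

In this pair the lower barrier in electronic energy above the separated molecules at ωB97M-V/def2-TZVP//B3LYP-D3(BJ)/def2-SVP in the gas phase goes with the shorter N9-C2 distance at the transition state.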